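`C[C:3]1(O)C[C:6]1(N)[OH:2].[NH:4]=[CH2:7]`

At the saddle point of this step the reacting atoms form a ring of six atoms, H2, O2, C6, C3, C7 and N4, in the reaction `C[C:3]1(O)C[C:6]1(N)[OH:2].[NH:4]=[CH2:7]>>C[C:3](O)(C[C:6](N)=[O:2])[CH2:7][NH2:4]`. The bonds that change in this step: a carbon-carbon bond forms, a hydrogen-nitrogen bond forms, a carbon-carbon bond breaks, a hydrogen-oxygen bond breaks, a carbon-oxygen single bond becomes a double bond and a carbon-nitrogen double bond becomes a single bond; the members of its class, steps that start from two molecules, drawn from a public data set and recomputed here, share this pattern. In the steps of one class the same bonds change and the same ones share an atom; the members have at most 10 non-hydrogen atoms.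

One molecule is a substituted cyclopropane, `C[C:3]1(O)C[C:6]1(N)[OH:2]`, whose three-membered carbon ring is made up of C3, C6 and an unlabelled methylene carbon. C3 carries a methyl group and a hydroxyl group. C6 carries an amino group and the hydroxyl group made up of O2 and H2, so that one ring carbon holds both nitrogen and oxygen. The other molecule is methanimine, `[CH2:7]=[NH:4]`, with a double bond C7-N4, a methylene end at C7 and one hydrogen on N4.

C3-C6 breaks, and the three-membered ring opens. C3-C7 forms, which links the carbon of the imine to C3. O2-H2 breaks and N4-H2 forms, so H2 ends up on nitrogen. C6-O2 rises to a double bond and C7-N4 drops to a single bond. The product, `C[C:3](O)([CH2:7][NH2:4])C[C:6](N)=[O:2]`, is an open chain. C6 is now the carbon of a primary amide, C3 is a tertiary alcohol carbon with its new bond to C7, and C7 is a methylene carrying N4 as a primary amino group.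

One level throughout, B3LYP-D3(BJ)/def2-SVP, geometries and harmonic frequencies included; 298.15 K, ideal gases at 1 atm each; in this class two molecules meet at the saddle point; each barrier is taken from the separated molecules. The Gibbs free energy of activation is the electronic barrier plus the changes in zero-point energy and thermal enthalpy, plus the entropy term, which is minus the temperature times the change in entropy. This step's barrier: 13.5 kcal/mol in electronic energy, 25.2 kcal/mol in free energy; the correction is +11.7 kcal/mol. Taken alone the entropy term amounts to +12.5 kcal/mol; joining two freely moving molecules into one unit at the saddle point trades translation and rotation for vibration. The class is counted over 129 steps: their median correction is +11.1 kcal/mol, and four in five of them fall between +9.9 kcal/mol and +12.4 kcal/mol; the step told here lies inside that range. With only the electronic barrier of a further step in hand: add 11.1 kcal/mol, keep 1.3 kcal/mol as margin; at least four of five counted steps lay inside. Tried on this step: 13.5 kcal/mol and 11.1 kcal/mol add up to 24.6 kcal/mol; the calculation gives 25.2 kcal/mol: 0.6 kcal/mol off, inside the margin. On the same geometries the more reliable ωB97M-V/def2-TZVP gives this step an electronic barrier of 24.2 kcal/mol.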